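What sits on or next to the reacting atoms in `C[C:4]#[N+:7][CH2-:9].COC(=O)[C:8]#[C:6]C(F)(F)F>>COC(=O)[C:8]1=[C:6](C(F)(F)F)[CH2:9][N:7]=[C:4]1C`? In the first reactant, C4 carries a methyl group and is triple-bonded to N7, which bears the formal positive charge. N7 is joined to C9, a methylene end that bears the formal negative charge. In the second reactant, C8 carries a methyl ester group through the ester carbon, C6 carries a trifluoromethyl group, and a triple bond joins C8 to C6.

The step drawn here, read from left to right, is a 1,3-dipolar cycloaddition of a nitrile ylide to an alkyne.

What is the molecule on the product side? It is a single ring of five atoms, running from C4 through C8, C6, C9 and N7 and back to C4. The ring double bonds stand between C8 and C6 and between C4 and N7, and C9 is a methylene group between C6 and N7. The product is a neutral molecule, drawn with no formal charges.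

Which bonds are new? C4-C8 forms, and C9-C6 forms. Each links one end of the ylide to one carbon of the alkyne, and these two new bonds close the ring.

Which bonds are gone? No pair of bonded atoms comes apart. C8-C6 is a triple bond in the alkyne and a double bond in the product, and the carbon-nitrogen triple bond of the ylide is a double bond in the product as well.

The geometries come from B3LYP-D3(BJ)/def2-SVP and stay the same at both levels; reaction energies are differences between the separate, relaxed molecules of the two sides; the comparison is of electronic energies in the gas phase.

For this step the calculation gives a reaction energy of -103.5 kcal/mol at B3LYP-D3(BJ)/def2-SVP and of -96.4 kcal/mol at B3LYP-D3(BJ)/def2-TZVP, a shift of +7.1 kcal/mol.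

Over 296 counted steps of this class, the median shift is +5.6 kcal/mol, with eight of ten between +5.1 kcal/mol and +6.4 kcal/mol; this step is among those counted and lies over that span.

For a further step of this class, the class's rule gives that step's reaction energy at B3LYP-D3(BJ)/def2-TZVP as the one at B3LYP-D3(BJ)/def2-SVP plus 5.6 kcal/mol, with a margin of 0.8 kcal/mol, as far as that span reaches from the median; what the margin covers is the shift's spread among the counted steps, not the error of either level.

Worked on this step, -103.5 kcal/mol plus 5.6 kcal/mol makes -97.9 kcal/mol; the value computed at B3LYP-D3(BJ)/def2-TZVP is -96.4 kcal/mol; the difference, 1.5 kcal/mol, is outside the margin. For steps of this kind the more reliable ωB97M-V/def2-TZVP puts the reaction energy about 9 kcal/mol lower than B3LYP-D3(BJ)/def2-TZVP does, which would make it about -105 kcal/mol for this step.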